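`[CH2:8]=[CH:6][CH:2]=[CH2:1].C[C:4]([N+](=O)[O-])=[CH2:9]`

Two bonds have to be made: C8-C9 forms and C1-C4 forms, joining the two methylene ends of the diene `[CH2:8]=[CH:6][CH:2]=[CH2:1]` to the two alkene carbons of `[CH2:9]=[C:4](C)[N+](=O)[O-]`. Within the diene, C8-C6 drops to a single bond and C2-C1 drops to a single bond, while C6-C2 rises to a double bond. In the nitroalkene, C9-C4 drops to a single bond. C4 carries both the methyl group and the nitro group, and it ends as a ring carbon with four carbon or nitrogen neighbours in `C[C@]1([N+](=O)[O-])CC=CCC1`. At the saddle point the reacting atoms form a ring of six atoms, in the exo arrangement.

How high is the barrier of this step? The question needs a convention, and the convention is this: what follows is electronic energy at ωB97M-V/def2-TZVP on geometries from B3LYP-D3(BJ)/def2-SVP in the gas phase wherever nothing else is named, with each barrier counted from the separated molecules. On these terms the computed saddle point stands for a 17.8 kcal/mol barrier in electronic energy above the separated molecules at ωB97M-V/def2-TZVP//B3LYP-D3(BJ)/def2-SVP in the gas phase.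

What does the vibrational ground state add? With that term included, the calculation gives a 19.9 kcal/mol barrier in electronic energy with zero-point energy above the separated molecules at ωB97M-V/def2-TZVP//B3LYP-D3(BJ)/def2-SVP in the gas phase.

What comes out with thermal terms? The same saddle point then means an 18.9 kcal/mol barrier in enthalpy above the separated molecules at ωB97M-V/def2-TZVP//B3LYP-D3(BJ)/def2-SVP in the gas phase.

How high is the climb as a free energy? Here the result is a 32.8 kcal/mol barrier in free energy (harmonic, 1 atm) above the separated molecules at ωB97M-V/def2-TZVP//B3LYP-D3(BJ)/def2-SVP in the gas phase. Seen as a shift, going from electronic energy to free energy (harmonic, 1 atm) at B3LYP-D3(BJ)/def2-SVP in the gas phase raises the barrier, counted from the separated molecules, by 15.1 kcal/mol.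

Does the handling of the low vibrational modes matter? Treated the other way, they lead to a 32.9 kcal/mol barrier in free energy (low modes after Grimme, 1 atm) above the separated molecules at ωB97M-V/def2-TZVP//B3LYP-D3(BJ)/def2-SVP in the gas phase.

Which standard state is meant? The standard state of a free energy for dissolved species is a fixed concentration of one mole per litre for every species, in place of a fixed pressure of the ideal gas. Referred to that state, the step has a 30.9 kcal/mol barrier in free energy (harmonic, 1 M) above the separated molecules at ωB97M-V/def2-TZVP//B3LYP-D3(BJ)/def2-SVP in the gas phase, and with the other treatment of low modes it has a 31.0 kcal/mol barrier in free energy (low modes after Grimme, 1 M) above the separated molecules at ωB97M-V/def2-TZVP//B3LYP-D3(BJ)/def2-SVP in the gas phase.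

What do other levels of theory give on the same geometries? Side by side, the barrier in electronic energy above the separated molecules in the gas phase, always with the saddle point and the minima on both sides as optimised at B3LYP-D3(BJ)/def2-SVP, comes to 10.6 kcal/mol at B3LYP-D3(BJ)/def2-SVP, 12.3 kcal/mol at M06-2X/6-31G(d), 16.5 kcal/mol at ωB97X-D/6-311+G(d,p), 18.3 kcal/mol at ωB97X-D/def2-TZVP and 17.8 kcal/mol at ωB97M-V/def2-TZVP. Against the geometry's own level, in electronic energy in the gas phase, the change from B3LYP-D3(BJ)/def2-SVP to M06-2X/6-31G(d)//B3LYP-D3(BJ)/def2-SVP raises the barrier, counted from the separated molecules, by 1.8 kcal/mol. Next, in electronic energy in the gas phase, the change from B3LYP-D3(BJ)/def2-SVP to ωB97X-D/6-311+G(d,p)//B3LYP-D3(BJ)/def2-SVP raises the barrier, counted from the separated molecules, by 6.0 kcal/mol. With the other basis set, in electronic energy in the gas phase, the change from B3LYP-D3(BJ)/def2-SVP to ωB97X-D/def2-TZVP//B3LYP-D3(BJ)/def2-SVP raises the barrier, counted from the separated molecules, by 7.8 kcal/mol.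

What does a surrounding medium do to the barrier? For toluene, going from the gas phase to a conductor-like polarizable continuum model of toluene at B3LYP-D3(BJ)/def2-SVP, in electronic energy, moves the barrier, counted from the separated molecules, by 0.0 kcal/mol, which counts as about the same, and going from the gas phase to the SMD (solvation model based on density) continuum model of toluene at B3LYP-D3(BJ)/def2-SVP, in electronic energy, moves the barrier, counted from the separated molecules, by 0.2 kcal/mol, which counts as about the same. For acetonitrile, going from the gas phase to a conductor-like polarizable continuum model of acetonitrile at B3LYP-D3(BJ)/def2-SVP, in electronic energy, moves the barrier, counted from the separated molecules, by 0.1 kcal/mol, which counts as about the same, and going from the gas phase to the SMD (solvation model based on density) continuum model of acetonitrile at B3LYP-D3(BJ)/def2-SVP, in electronic energy, moves the barrier, counted from the separated molecules, by 0.6 kcal/mol, which counts as about the same.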